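`CO[c:4]1[cH:5][cH:8]c(=O)o[cH:3]1.CO[C:6]#[CH:9]>>CO[C:4]1=[CH:5][C@H:8]2C(=O)O[C@@H:3]1[C:6](OC)=[CH:9]2`

`CO[c:4]1[cH:5][cH:8]c(=O)o[cH:3]1.C[C:6]#[CH:9]>>CO[C:4]1=[CH:5][C@@H:8]2C(=O)O[C@H:3]1[C:6](C)=[CH:9]2`

As drawn, from left to right, either reaction is a Diels-Alder reaction of a 2-pyrone with an alkyne.

One change between the two structures: the group on C6 of the alkyne is methoxy in the methoxy member and methyl in the methyl member. C6 gains a new bond, which puts the changed group directly on a reacting atom. The other alkyne carbon, C9, carries a hydrogen. The diene partner is the same in both members: a pyrone, a six-membered lactone ring with a methoxy group of its own. That ring methoxy group stands on C4, next to the reacting atom C3. C3 is bonded to the ring oxygen, and the other reacting end, C8, to the carbonyl carbon. Two bonds form in each member: C8-C9 and C3-C6. No drawn bond breaks. C8-C5 drops to a single bond, C4-C3 drops to a single bond, C5-C4 rises to a double bond, and the triple bond C9-C6 becomes a double bond. Each product is a bridged bicyclic lactone with C3 and C8 as bridgeheads, linked by three two-atom bridges: C4 and C5, C6 and C9, and the ring oxygen with the carbonyl carbon. The ring methoxy group stays on C4, and the methoxy or methyl group stays on C6.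

The numbers compared are electronic energies in the gas phase; the energies at both levels rest on the geometries optimised at B3LYP-D3(BJ)/def2-SVP; two barriers that lie 1.0 kcal/mol or less apart count as too close to call; either member's barrier starts from the separated molecules.

At B3LYP-D3(BJ)/def2-SVP the calculation gives 15.7 kcal/mol for the methoxy member and 19.2 kcal/mol for the methyl member, a gap of 3.5 kcal/mol with the methoxy member as the lower.

The methoxy member's barrier stands at 19.2 kcal/mol and the methyl member's at 22.1 kcal/mol at B3LYP-D3(BJ)/def2-TZVP, a gap of 2.9 kcal/mol with the methoxy member as the lower.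

The barriers move by +3.5 kcal/mol for the methoxy member and by +2.9 kcal/mol for the methyl member between B3LYP-D3(BJ)/def2-SVP and B3LYP-D3(BJ)/def2-TZVP; the gap between the two, counted as the methyl member's barrier less the methoxy member's, changes from +3.5 kcal/mol to +2.9 kcal/mol, by 0.6 kcal/mol.

Among 533 counted pairs that 315 reactions of the class form, a single barrier moves by a median of 3.7 kcal/mol, the gap of a pair by a median of 0.5 kcal/mol, signs left aside; eight of ten gaps stay within 1.0 kcal/mol; of the 344 pairs whose gap is called at B3LYP-D3(BJ)/def2-SVP, the order at B3LYP-D3(BJ)/def2-TZVP is the same in 296, the reverse in none and too close to call in 48; the count takes in this pair too.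

If a further pair of this class is in question, what the gap is at B3LYP-D3(BJ)/def2-SVP serves as the estimate at B3LYP-D3(BJ)/def2-TZVP, and eight of ten stay within 1.0 kcal/mol of that; the barriers themselves move at least twice as far: 3.7 kcal/mol in the median against 0.5 kcal/mol; what is counted is what the change of level does to a pair's gap, not the error of either level.

Here the gap moves by 0.6 kcal/mol, which is within the allowance of 1.0 kcal/mol; the pair's order holds: the methoxy member has the lower barrier at B3LYP-D3(BJ)/def2-SVP and at B3LYP-D3(BJ)/def2-TZVP.

How often such an estimate holds was counted on some computed cases of the class; for further cases it may hold less often.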